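`OC[C@@H]1CCC[C@@H]1n1nnc2c1nc([NH2:6])n[c:4]2[Br:7].[Cu:2]<-1(<-[NH](C)CC[NH:5]1C)[N:1]1C(CCC1)=[O:3]`

A sound answer starts from what the step leaves alone. The fused triazole and pyrimidine rings stay whole and keep their amino group and their cyclopentane ring with its hydroxymethyl group, and N1 stays on Cu2 inside the pyrrolidinone ring. The step reads `OC[C@@H]1CCC[C@@H]1n1nnc2c1nc([NH2:6])n[c:4]2[Br:7].[Cu:2]<-1(<-[NH](C)CC[NH:5]1C)[N:1]1C(CCC1)=[O:3]>>[Cu:2]<-1(<-[NH:5](C)CC[NH]1C)([Br:7])([c:4]1c2c(nc([NH2:6])n1)n([C@@H]1[C@@H](CCC1)CO)nn2)[N:1]1CCCC1=[O:3]`. What happens here is the cleavage of an aryl-halogen bond at a neutral copper complex, an oxidative addition. The two drawn molecules lie together as a single complex at the start. Both energies and geometries rest on a neural network potential, OrbMol v2. The ligands on Cu2 at the start include dimethylethylenediamine and a deprotonated pyrrolidinone. The diamine holds Cu2 through both of its nitrogens, and each of these carries a methyl group. H5 sits on a diamine nitrogen, O3 is the carbonyl oxygen of the pyrrolidinone, and H6 sits on the amino group of the pyrimidine. C4 carries Br7 and lies between a ring nitrogen and a fused ring carbon. As drawn, Cu2-C4 and Cu2-Br7 form, and C4-Br7 breaks. At the start the aryl halide lies beside the complex and is not bound to Cu2, so the barrier holds its whole approach.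

The forecaster had the structures, the type of step, the method and a remark on the start, but no number. The forecaster took Cu2 as an electron-rich centre, pushed by the anionic N1 and the chelating diamine, and judged it a fair nucleophile toward C4. It reasoned that C4, on an electron-poor fused ring beside a ring nitrogen, would accept electron density readily, which put the barrier below that of a plain bromoarene, with the amino group giving back only a little of this advantage. It weighed against this the hydrogen bonds through H5 and H6 and the rest of the aryl halide against the complex, contacts it judged partly surrendered in the gas phase, and it added the cost of bending the almost linear metal unit. It expected a crowded end, whose strong bonds to C4 and Br7 did not fully repay the broken C4-Br7 bond and the lost contacts, and it judged the step moderately uphill. It pictured the saddle point as an arrangement with Cu2, C4 and Br7 all in contact, fairly late for an uphill step, with Cu2-C4 almost formed and C4-Br7 well stretched.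

Now to the result, energies first. The complex was computed as a singlet at all three points. OrbMol v2 aims to copy ωB97M-V/def2-TZVPD; a small network trained at that level on like steps corrected its electronic energies. The electronic energies hold no zero-point energy. Gas-phase electronic energy is meant, counted from the starting form. The path passes through a saddle point 14.0 kcal/mol above the start. A single conformer and arrangement of the partners was followed, and a lower one is not ruled out. The second minimum sits 8.5 kcal/mol above the first, which leaves a return barrier of 5.5 kcal/mol. The guess for the barrier, 22.0 kcal/mol, proved 8.0 kcal/mol too high. The forecast of 7.0 kcal/mol for the end minus the start turned out 1.5 kcal/mol too low.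

The geometry comes next, beginning with the bond that breaks. At the saddle point C4-Br7 reads 2.16 Å; it is 1.89 Å at the start and 2.83 Å at the end. For C4-Br7 in the transition structure the forecast came to 2.12 Å, 0.04 Å too short. The bonds that form follow. Cu2-C4 passes from 2.00 Å in the transition structure to 1.89 Å at the end. On Cu2-C4 in the transition structure the forecaster said 1.98 Å, which is 0.02 Å too short. At the saddle point Cu2-Br7 is 2.39 Å, at the end 2.31 Å. The remaining bond and the angles at the metal complete the picture. Cu2-N1 is 1.96 Å in the transition state and 1.91 Å at the end. At the transition state the angle C4-Cu2-Br7 is 58°, at the end 84°, and the angle N1-Cu2-C4 passes from 92° at the transition state to 83° at the end. Last come the contacts to the carbonyl oxygen. The contact H6···O3 is 4.3 Å in the transition state, against 2.0 Å at the start and 4.8 Å at the end, and the contact H5···O3 is 2.0 Å at the start, 1.8 Å at the saddle and 1.9 Å at the end. At the end of this step one nitrogen of the chelating ligand is held only loosely by copper.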